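A: The forecaster could see the structures, the bonds that change, the level and the medium, and it saw no number from the calculation.

B: Then start with what it had in front of it.

A: The step as drawn is `C[CH:3](C)[S:7][S@@:1](c1c(F)c(F)c(F)c(F)c1F)=[O:2]>>C[C:3](C)=[S:7].Fc1c(F)c(F)c([S:1][OH:2])c(F)c1F`.

The step drawn here, read from left to right, is a syn elimination of a thiosulfinate over five centres, giving a thiocarbonyl compound and a sulfenic acid.

B: Read the atoms for me.

A: C3 carries two methyl groups, H3 and S7. S7 is bonded to S1, and S1 carries O2 and a pentafluorophenyl ring. In the drawing H3-O2 forms, while H3-C3 and S7-S1 break. C3-S7 rises to a double bond and S1-O2 drops to a single bond. H3, C3, S7, S1 and O2 make up the ring of five atoms at the transition state.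

B: What would somebody make of those groups with only the drawing to go on?

A: The forecaster reasoned that the tertiary carbon C3 would give up a weaker carbon-hydrogen bond. It reasoned that the pentafluorophenyl group on S1 would pull electron density away from the sulfinyl sulfur and polarise S7-S1. The forecaster thought that O2 would act as a good internal base. The forecaster assumed that the sulfur-sulfur bond would be intrinsically weak. The forecaster concluded that these features should keep the barrier down.

B: And the geometry it had in mind?

A: The forecaster pictured the migrating hydrogen near the midpoint between C3 and O2. It reasoned that the soft sulfur-sulfur bond would stretch readily.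

B: What look would that give the transition state?

A: The forecaster judged that bond breaking and bond forming should be comparably advanced, and it concluded that the transition state would be central.

B: Now the calculation. What kind of structure are we looking at?

A: The optimised saddle point has a single imaginary frequency of 1246i cm-1, and the path runs in one stage. The reactant has H3-C3 measuring 1.10 Å at the reactant end of the path and S7-S1 measuring 2.23 Å.

B: Where does the hydrogen stand at the saddle point?

A: The computed structure shows H3-O2 measuring 1.26 Å at the transition state. The forecast of 1.30 Å for H3-O2 proved 0.04 Å too long, which counts as a hit. On the carbon side stands H3-C3 measuring 1.34 Å.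

B: And the sulfur-sulfur bond?

A: The same structure has S7-S1 measuring 2.63 Å. The forecast of 2.65 Å for S7-S1 proved 0.02 Å too long, which counts as a hit. Around the ring it also shows an angle H3-C3-S7-S1 of 3° at the transition state. At the other end of the path we reach H3-O2 measuring 0.99 Å at the product end of the path. For the electronic side of the picture, charges are IAO charges and bond orders are Wiberg bond orders in the IAO basis, at B3LYP-D3(BJ)/def2-SVP.

B: How far has each bond come at the saddle point?

A: The structure carries H3-O2 with a bond order of 0.42 at the transition state, H3-C3 with a bond order of 0.45 and S7-S1 with a bond order of 0.37. Beside them stand C3-S7 with a bond order of 1.33 and S1-O2 with a bond order of 1.12. The bond order of H3-C3 at the transition state, 0.45, is larger than that of S7-S1, 0.37. H3-O2 has made 52% of its change in bond order at the transition state. Next, H3-C3 has made 50% of its change in bond order, and S7-S1 has made 50% of its change in bond order. On average the three forming and breaking bonds stand at 51% of their change in bond order. The blind forecast that the transition state would be central holds: the transition state is central.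

B: What moves along the reaction coordinate?

A: Of the stretching of the three forming and breaking bonds in the imaginary mode, H3-O2 makes up 49%. Next, of the stretching of the three forming and breaking bonds in the imaginary mode, H3-C3 makes up 51%. For the sulfur pair, of the stretching of the three forming and breaking bonds in the imaginary mode, S7-S1 makes up 0%.

B: And the charges on the sulfinyl group?

A: The calculation sets a charge of 0.99 e on S1 at the reactant end of the path beside a charge of 0.74 e on S1 at the transition state. For the oxygen it sets a charge of -0.78 e on O2 at the reactant end of the path beside a charge of -0.64 e on O2 at the transition state.

B: That leaves the energy. How high is the climb?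

A: For the energies, unless something else is named, an energy here is an electronic energy at ωB97M-V/def2-TZVP on geometries from B3LYP-D3(BJ)/def2-SVP in the gas phase and a barrier is counted from the minimum at the reactant end of the path. The two ends of the path are separated by a reaction energy of -0.2 kcal/mol at ωB97M-V/def2-TZVP//B3LYP-D3(BJ)/def2-SVP in the gas phase, in electronic energy, between the minima at the two ends of the path. Keeping the structures of the saddle point and of the minima on both sides as B3LYP-D3(BJ)/def2-SVP gave them, the barrier in electronic energy above the minimum at the reactant end of the path in the gas phase is 15.3 kcal/mol at B3LYP-D3(BJ)/def2-SVP, 15.8 kcal/mol at PBE0-D3(BJ)/def2-SVP, 21.6 kcal/mol at ωB97X-D/6-311+G(d,p), 18.9 kcal/mol at ωB97X-D/def2-SVP and 27.1 kcal/mol at ωB97M-V/def2-TZVP. The blind forecast of 27.0 kcal/mol for the barrier in electronic energy above the minimum at the reactant end of the path at ωB97M-V/def2-TZVP//B3LYP-D3(BJ)/def2-SVP in the gas phase proved 0.1 kcal/mol too low, which counts as a hit.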